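`COc1ccccc1C[CH2:8][C:7](=O)[CH:3]=[N+:6]=[N-:2]>>COc1ccccc1C[CH2:8][CH:3]=[C:7]=O.[N:6]#[N:2]`

`O=[C:7]([CH:3]=[N+:6]=[N-:2])[CH2:8]CC1CCC1>>[N:2]#[N:6].O=[C:7]=[CH:3][CH2:8]CC1CCC1`

Each of the two reactions drawn here, read from left to right, is a Wolff rearrangement.

Both starting materials carry the same working end, a diazo ketone: the carbonyl carbon C7 holds its oxygen, the diazo carbon C3 on one side and the methylene carbon C8 on the other, while C3 bears one hydrogen and the N6-N2 unit. N6 has the formal plus charge and N2 the formal minus charge. In the 2-methoxyphenyl member and the cyclobutyl member alike, the same three bonds are drawn as changing: C8-C3 forms, C8-C7 breaks and C3-N6 breaks. C8 shifts from C7 to C3, taking its whole chain along, C7-C3 rises to a double bond, and N6-N2 rises to a triple bond.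

What differs is the group at the other end of the chain. From C8 the chain runs to one unlabelled methylene carbon, and that carbon carries the changed group. The group stands on none of the atoms whose bonds change but on a neighbour of one of them: that methylene carbon lies between it and C8. In the 2-methoxyphenyl member it is a benzene ring with a methoxy group on the ring carbon beside the point of attachment. In the cyclobutyl member it is a saturated ring of four carbons, joined through one of them. Each reaction gives two products: dinitrogen from N6 and N2, and a ketene in which C3 stands between C7 and C8, with C7 double-bonded to oxygen.

Each structure is optimised at B3LYP-D3(BJ)/def2-SVP, and the harmonic frequencies are computed on it at the same level; two barriers that lie 1.0 kcal/mol or less apart count as too close to call; the two barriers have the same kind of zero: the reactant at its lowest located minimum; the barriers are given at B3LYP-D3(BJ)/def2-SVP, in the gas phase, all of them; the free energies are for 298.15 K, each molecule taken as an ideal gas at 1 atm.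

The barriers in electronic energy are 44.6 kcal/mol for the 2-methoxyphenyl member and 43.6 kcal/mol for the cyclobutyl member: the two lie 1.0 kcal/mol apart, too close to call.

In free energy one finds a barrier of 41.2 kcal/mol for the 2-methoxyphenyl member and of 38.8 kcal/mol for the cyclobutyl member; the cyclobutyl member's is the lower by 2.4 kcal/mol.

Between electronic energy and free energy the two barriers move by -3.4 kcal/mol (the 2-methoxyphenyl member) and -4.8 kcal/mol (the cyclobutyl member); the gap, the cyclobutyl member's barrier less the 2-methoxyphenyl member's, goes from -1.0 kcal/mol to -2.4 kcal/mol: a move of 1.4 kcal/mol.

Across 65 counted pairs of 69 reactions in this class, the same change of the kind of energy moves a barrier by 5.0 kcal/mol in the median and a pair's gap by 1.0 kcal/mol, sizes without sign; eight of ten gaps move by 1.9 kcal/mol or less; of the 24 pairs whose gap is called in electronic energy, the order in free energy is the same in 16, the reverse in 1 and too close to call in 7; the class's count takes in this pair too.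

Turning to a further pair of the class, the estimate of the gap in free energy is the gap in electronic energy, to within 1.9 kcal/mol in eight cases of ten; a single barrier is another matter: its median move, 5.0 kcal/mol, is at least twice the gap's, 1.0 kcal/mol; the 1.9 kcal/mol comes from the spread of the gaps' moves and says nothing of the error of the harmonic treatment.

With 1.4 kcal/mol, the move of this pair's gap lies within the allowance of 1.9 kcal/mol; too close to call in electronic energy, the pair's order is called in free energy: the cyclobutyl member has the lower barrier.

How often such an estimate holds was counted on some computed cases of the class; for further cases it may hold less often.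

On the same geometries the more reliable ωB97M-V/def2-TZVP gives electronic barriers of 35.8 kcal/mol for the 2-methoxyphenyl member and 33.4 kcal/mol for the cyclobutyl member. By those values the cyclobutyl member has the lower barrier.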